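Look at what is drawn before you think about any energy. One molecule is `CC/[CH:3]=[N+:9](/C)[O-:4]`: C3 carries an ethyl group and a hydrogen and is double-bonded to N9, N9 carries a methyl group and a formal positive charge, and O4 on N9 carries a formal negative charge. The other is `CO/[CH:1]=[CH:5]/C#N`: C1 carries a methoxy group, C5 carries a cyano group, and a double bond joins C1 and C5. What has to happen? C3 must bond to one alkene carbon and O4 to the other, and a five-membered ring closes through C3, N9, O4 and both alkene carbons. In every case C1-C5 drops to a single bond, and C3-N9 drops to a single bond as well.

Which carbon goes where? That is the fork. On one branch, C3-C1 and O4-C5 form, and the cyano-bearing carbon ends up at oxygen: call this the oxygen branch, giving `CC[C@@H:3]1[C@@H:1](OC)[C@H:5](C#N)[O:4][N:9]1C` by the exo path and `CC[C@@H:3]1[C@H:1](OC)[C@@H:5](C#N)[O:4][N:9]1C` by the endo path. On the carbon branch, C3-C5 and O4-C1 form, giving `CC[C@@H]1[C@H](C#N)[C@@H](OC)ON1C` by the exo path and `CC[C@@H]1[C@@H](C#N)[C@H](OC)ON1C` by the endo path.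

What might you guess from the structures alone? Here is a blind forecast. The forecaster reasoned that the methoxy and cyano groups would polarize the alkene, with C1 as its electrophilic carbon and C5 as its nucleophilic carbon. The forecaster argued that the nucleophilic O4 should bond to C1 and the electrophilic C3 to C5. The reverse pairing should fight the polarization at both ends, and both of its paths should lie above. The forecaster thought that the endo shape would gain little from the cyano group and would suffer from its nearness to the methyl and ethyl groups. The forecaster expected that the barriers would run from exo to endo on the carbon branch, then from exo to endo on the oxygen branch.

Unless the sentence names something else, read every energy as electronic energy at ωB97M-V/def2-TZVP on geometries from B3LYP-D3(BJ)/def2-SVP in the gas phase and every barrier as measured from the separated molecules. On the sequence of the four barriers, the blind forecast that the barriers would rise in the order the exo cyano-bearing carbon at carbon path, the endo cyano-bearing carbon at carbon path, the exo cyano-bearing carbon at oxygen path and the endo cyano-bearing carbon at oxygen path does not hold: in rising order of the barrier in electronic energy above the separated molecules at ωB97M-V/def2-TZVP//B3LYP-D3(BJ)/def2-SVP in the gas phase: the endo cyano-bearing carbon at carbon path, 8.6 kcal/mol; the exo cyano-bearing carbon at carbon path, 11.1 kcal/mol; the exo cyano-bearing carbon at oxygen path, 18.4 kcal/mol; the endo cyano-bearing carbon at oxygen path, 22.8 kcal/mol.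

Now walk along each path to its transition state. By bond order is meant the Wiberg bond order in the IAO basis, at B3LYP-D3(BJ)/def2-SVP.

Start with the exo shape on the oxygen branch, where the calculation has C3-C1 at 2.00 Å and O4-C5 at 2.22 Å at the transition state of the exo cyano-bearing carbon at oxygen path. How far have the new bonds come? C3-C1 stands at 52% of its change in bond order, and O4-C5 stands at 32% of its change in bond order. At the transition state of the exo cyano-bearing carbon at oxygen path, C3-C1 is further along than O4-C5, and the transition state of the exo cyano-bearing carbon at oxygen path is central.

Cross to the carbon branch, in the exo shape, and the optimised structure has C3-C5 at 2.25 Å and O4-C1 at 1.98 Å at the transition state of the exo cyano-bearing carbon at carbon path. And the progress of these bonds? C3-C5 stands at 37% of its change in bond order, and O4-C1 stands at 42% of its change in bond order. At the transition state of the exo cyano-bearing carbon at carbon path, O4-C1 and C3-C5 are about equally far along, and the transition state of the exo cyano-bearing carbon at carbon path is early.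

The endo shape on that branch comes with C3-C5 at 2.18 Å and O4-C1 at 2.00 Å at the transition state of the endo cyano-bearing carbon at carbon path. C3-C5 stands at 39% of its change in bond order, and O4-C1 stands at 39% of its change in bond order. O4-C1 and C3-C5 are about equally far along at the transition state of the endo cyano-bearing carbon at carbon path, and the transition state of the endo cyano-bearing carbon at carbon path is early.

Back on the oxygen branch, the endo shape brings C3-C1 at 2.02 Å and O4-C5 at 2.12 Å at the transition state of the endo cyano-bearing carbon at oxygen path. C3-C1 stands at 54% of its change in bond order, and O4-C5 stands at 35% of its change in bond order. At the transition state of the endo cyano-bearing carbon at oxygen path, C3-C1 is further along than O4-C5, and the transition state of the endo cyano-bearing carbon at oxygen path is central.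

Now set the paths against each other. On the carbon branch, the endo cyano-bearing carbon at carbon path is favoured over the exo cyano-bearing carbon at carbon path, of the paths computed, and the barrier in electronic energy above the separated molecules at ωB97M-V/def2-TZVP//B3LYP-D3(BJ)/def2-SVP in the gas phase of the endo cyano-bearing carbon at carbon path lies 2.5 kcal/mol below that of the exo cyano-bearing carbon at carbon path. Across the two branches, the barrier in electronic energy above the separated molecules at ωB97M-V/def2-TZVP//B3LYP-D3(BJ)/def2-SVP in the gas phase of the exo cyano-bearing carbon at oxygen path lies 9.8 kcal/mol above that of the endo cyano-bearing carbon at carbon path. Within the endo shape, the barrier in electronic energy above the separated molecules at ωB97M-V/def2-TZVP//B3LYP-D3(BJ)/def2-SVP in the gas phase of the endo cyano-bearing carbon at carbon path lies 14.2 kcal/mol below that of the endo cyano-bearing carbon at oxygen path.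

How do the four reactions stand from one side to the other? In rising order of the reaction energy in electronic energy between the separate, relaxed molecules of the two sides at ωB97M-V/def2-TZVP//B3LYP-D3(BJ)/def2-SVP in the gas phase: the exo cyano-bearing carbon at carbon path, -32.8 kcal/mol, and the endo cyano-bearing carbon at carbon path, -32.3 kcal/mol, about the same; the exo cyano-bearing carbon at oxygen path, -22.8 kcal/mol, and the endo cyano-bearing carbon at oxygen path, -22.0 kcal/mol, about the same.

Does the reaction energy go along with the barrier here?

Among the four paths, in every pair that differs in both, the lower barrier in electronic energy above the separated molecules at ωB97M-V/def2-TZVP//B3LYP-D3(BJ)/def2-SVP in the gas phase goes with the lower reaction energy between the separate, relaxed molecules of the two sides; in two further pairs the barrier differs though the reaction energy does not.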